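Let us begin at the reactant end of the path, with the two molecules side by side on the board: `C[S:3](C)=O.Fc1cc(F)cc([C:8](=[O:9])[O:5][OH:2])c1>>C[S:3](C)(=O)=[O:2].Fc1cc(F)cc([C:8]([OH:9])=[O:5])c1`. As drawn, from left to right, this step is an oxidation of a sulfoxide to a sulfone by a peracid.

We take the left side atom by atom. In the sulfoxide `C[S:3](C)=O`, S3 carries two methyl groups and one oxygen. In the peracid `Fc1cc(F)cc([C:8](=[O:9])[O:5][OH:2])c1`, the ring bears two fluorine atoms and C8; C8 holds O9 by a double bond and O5 by a single bond, O5 is joined to O2, and O2 carries H2.

Now we read across to the right side. S3 holds O2 as a second oxygen, O5 and O2 are no longer joined, and the former H2 is bonded to O9. So S3-O2 forms and H2-O9 forms, while O2-H2 breaks and O2-O5 breaks. On C8 the drawing changes too: C8-O9 drops to a single bond and O5-C8 rises to a double bond. The atom to keep in view is O2, which stands in S3-O2, O2-H2 and O2-O5.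

One convention for the whole discussion: unless something else is named, an energy here is an electronic energy at B3LYP-D3(BJ)/def2-SVP in the gas phase, and a barrier is counted from the complex of the two partners. And one more: by bond order is meant the Wiberg bond order in the IAO basis.

Now we walk along the path. Where does the transition state lie? The transition state lies at 38% of the stretch of the path in which the bonds change. There we look at O2 and its neighbours S3, O5 and H2. 38% into the stretch of the path in which the bonds change, the electronic energy at B3LYP-D3(BJ)/def2-SVP in the gas phase stands at 11.4 kcal/mol above the complex of the two partners; S3-O2 is 2.13 Å long (bond order 0.33), H2-O9 is 1.69 Å long (0.13), O2-H2 is 1.01 Å long (0.73), O2-O5 is 1.78 Å long (0.53). The calculation gives a barrier of 11.4 kcal/mol in electronic energy above the complex of the two partners at B3LYP-D3(BJ)/def2-SVP in the gas phase. Beside it stands a barrier of 19.4 kcal/mol in electronic energy above the complex of the two partners at ωB97M-V/def2-TZVP//B3LYP-D3(BJ)/def2-SVP in the gas phase.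

How far have the four bonds come at the transition state? The four forming and breaking bonds have made 23% of their change in bond order at the transition state, on average: by that measure (under 40% early, over 60% late) it is early; where it lies on the way, in per cent of the stretch, is another measure. Which has come further there, O2-O5 or S3-O2? O2-O5 is further along than S3-O2 at the transition state. And O2-O5 or O2-H2? At the transition state, O2-O5 is further along than O2-H2.

Do the bonds change together or one after the other? Along the path O2-O5 changes before S3-O2. For the hydrogen, along the path H2-O9 and O2-H2 change together. Taking the path as a whole, along the path the bonds change in one stage. At what point of the stretch does each bond reach the middle of its change? O2-O5 reaches half of its change at 41% of the stretch of the path in which the bonds change, and S3-O2 reaches half of its change at 60% of that stretch. On the hydrogen's side, O2-H2 reaches half of its change at 88% of that stretch, and H2-O9 reaches half of its change at 88% of that stretch.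

The next atom to watch is H2, with O2-H2 and H2-O9 in view. 75% into the stretch of the path in which the bonds change, the electronic energy at B3LYP-D3(BJ)/def2-SVP in the gas phase stands at 1.9 kcal/mol above the complex of the two partners; S3-O2 is 1.79 Å long (bond order 0.70), H2-O9 is 1.57 Å long (0.23), O2-H2 is 1.08 Å long (0.62), O2-O5 is 2.13 Å long (0.16). The point at 75% of that stretch is not the path's end: its energy stands 70.5 kcal/mol above the minimum at the product end of the path. For the step as a whole, the calculation arrives at a reaction energy of -68.6 kcal/mol in electronic energy between the minima at the two ends of the path at B3LYP-D3(BJ)/def2-SVP in the gas phase. The def2-SVP basis is too small for the bonds of oxidised sulfur. With the geometries unchanged, a better level, ωB97M-V/def2-TZVP, gives this step a reaction energy of -82.7 kcal/mol.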